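`CCOC(=O)/[CH:7]=[CH:3]/[CH2:5][B:6]1OCCO1`

Start with what sits where on the drawing. C5 is a methylene carbon carrying B6, and B6 sits in a five-membered ring with two oxygens and two carbons. C3 is an alkene carbon with one hydrogen, double-bonded to C7, and C7 carries the ethyl ester group. The step as drawn is `CCOC(=O)/[CH:7]=[CH:3]/[CH2:5][B:6]1OCCO1>>CCOC(=O)[C@@H:7]([CH:3]=[CH2:5])[B:6]1OCCO1`. On the right-hand side B6 sits on C7, next to the ester group, and C5 is the terminal methylene of the double bond. B6-C7 forms, B6-C5 breaks, C3-C7 drops to a single bond and C5-C3 rises to a double bond. The step drawn here, read from left to right, is a 1,3-borotropic shift of an allylboron compound.

From these structures one would expect a single stage with one transition state. The forecaster pictured B6 touching both ends of the three-carbon unit at once through its empty orbital. The forecaster judged that any intermediate would lie too high in energy. The forecaster reasoned that the two ring oxygens would donate into that empty orbital and push the barrier up. It reasoned that the ester would lose its conjugation with the double bond, so the step should be uphill. Even so, the two boron-carbon bonds should change together. The transition state should be central. The forecaster also guessed a figure for the barrier.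

Energies are given in electronic energy at B3LYP-D3(BJ)/def2-SVP in the gas phase, unless something else is named, and a barrier is counted from the minimum at the reactant end of the path. The bond orders are of Wiberg's kind, in the IAO basis. For B6 and its two carbons, C7 and C5, at 1% of the stretch of the path in which the bonds change the electronic energy at B3LYP-D3(BJ)/def2-SVP in the gas phase is 17.1 kcal/mol above the minimum at the reactant end of the path, with B6-C7 at 2.58 Å (bond order 0.07), B6-C5 at 1.58 Å (0.90).

Where does the transition state lie? The transition state lies at 53% of the stretch of the path in which the bonds change. The blind forecast that the transition state would be central holds: judged by how far the bond changes have come at the transition state, 50% on average (under 40% early, over 60% late), the transition state is central; the per cent of the stretch says where it lies on the way, which is another measure.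

How high is that saddle? The calculation gives a barrier of 39.2 kcal/mol in electronic energy above the minimum at the reactant end of the path at ωB97M-V/def2-TZVP//B3LYP-D3(BJ)/def2-SVP in the gas phase. Beside it stands a barrier of 40.4 kcal/mol in electronic energy above the minimum at the reactant end of the path at B3LYP-D3(BJ)/def2-SVP in the gas phase. The blind forecast of 37.0 kcal/mol for the barrier in electronic energy above the minimum at the reactant end of the path at B3LYP-D3(BJ)/def2-SVP in the gas phase lies 3.4 kcal/mol under the calculated value.

Do the two boron-carbon bonds change together, or one after the other? B6-C7 is half changed at 55% of the stretch of the path in which the bonds change, and B6-C5 is half changed at 51% of that stretch. As for the timing of the two bonds, the blind forecast that the two bonds would change together along the path is left without a verdict here. The forecast that the path would run in one stage holds: the path has a single stage.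

Past the transition state, for the same B6 and its two carbons, at 74% of the stretch of the path in which the bonds change the electronic energy at B3LYP-D3(BJ)/def2-SVP in the gas phase is 32.7 kcal/mol above the minimum at the reactant end of the path, with B6-C7 at 1.66 Å (bond order 0.72), B6-C5 at 2.20 Å (0.21). At 74% of that stretch the path is not yet at its end: the energy there lies 28.5 kcal/mol above the minimum at the product end of the path. The step carries a reaction energy of 4.2 kcal/mol in electronic energy between the minima at the two ends of the path at B3LYP-D3(BJ)/def2-SVP in the gas phase.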